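The cyclic reactant `N#Cc1cccc([C@@H:4]2[CH:5]=[CH:9][CH2:8][O:6][S@@:1]2=O)c1` carries at C4 one hydrogen and an aryl ring whose cyano group stands meta to C4. Within the six-membered ring, C4 is bonded to S1 and to the alkene carbon C5. S1 bears an exocyclic oxygen and is singly bonded to O6, and O6 links S1 to the methylene carbon C8. C8 is attached to the alkene carbon C9, which is joined to C5 by a double bond. The product side holds two molecules: the aryl-substituted diene `N#Cc1cccc(/[CH:4]=[CH:5]\[CH:9]=[CH2:8])c1` and sulfur dioxide `O=[S:1]=[O:6]`.

The step drawn here, read from left to right, is a retro-hetero-Diels-Alder loss of sulfur dioxide from a sultine to a diene.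

Two bonds of the ring break, C4-S1 and C8-O6, and the six-membered ring opens into two fragments. Every pair of atoms bonded on the product side is already bonded in the sultine, so the step creates no new connection between atoms. Within the carbon chain, C4-C5 rises to a double bond and C9-C8 rises to a double bond, while C5-C9 drops to a single bond. In the diene, C4 carries the aryl ring, C8 is a methylene end, and the C4-C5 double bond is drawn cis. O6-S1 rises to a double bond, and the two oxygens of sulfur dioxide are O6 and the exocyclic oxygen of the sultine. The sultine is drawn with two stereocentres, C4 and S1; the product side has none.

The energies are electronic, in the gas phase; one set of geometries, optimised at B3LYP-D3(BJ)/def2-SVP, serves both levels; a reaction energy is the difference between the separate, relaxed molecules of the two sides. This step's reaction energy is 14.5 kcal/mol at B3LYP-D3(BJ)/def2-SVP and 3.0 kcal/mol at B3LYP-D3(BJ)/def2-TZVP: a shift of -11.5 kcal/mol. Among the 326 steps counted for this class, the shift has its median at -10.8 kcal/mol; -11.6 kcal/mol to -10.1 kcal/mol holds eight of ten; among those counted, this step lies inside that span. As to a further step of the class, the reaction energy at B3LYP-D3(BJ)/def2-TZVP is estimated as the one at B3LYP-D3(BJ)/def2-SVP less 10.8 kcal/mol, give or take 0.8 kcal/mol (how far the span above reaches from its median); the margin tells how well the one level can stand in for the other in this class, not how accurate either is. Applied to this step, the rule turns 14.5 kcal/mol into 3.7 kcal/mol (less 10.8 kcal/mol), where B3LYP-D3(BJ)/def2-TZVP gives 3.0 kcal/mol, a gap of 0.7 kcal/mol, inside the margin.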